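On seeing `c1cc(/C=C2/C(/C(=C/c3ccc[n:8]c3)CN(C)C2)=O)c(Br)cc1F.Fc1ccc(cc1)[CH2:5][Br:1]>>Brc1c(ccc(c1)F)/C=C1/C(/C(CN(C1)C)=C/c1ccc[n+:8](c1)[CH2:5]c1ccc(F)cc1)=O.[Br-:1]` the forecaster reasoned at once that the lone pair of N8 should attack C5 from the back and expel bromide in one concerted displacement. The step is a displacement of halide from an alkyl halide by a pyridine-type ring nitrogen. In the drawn structures N8 is the ring nitrogen of the substrate, and C5 is the methylene carbon of the fluorobenzyl bromide, bonded to Br1. N8-C5 forms and C5-Br1 breaks, and the products are a cation with its positive charge on N8 and a bromide anion.

The forecaster argued that two neutral partners should become a separated cation and anion, so that the transition state should pay for charge separation. It expected only the attraction within the developing ion pair and the polarizability of the large substrate to offer some relief. The forecaster reasoned that the benzylic position should help, since the neighbouring aromatic ring could overlap with the orbital at C5. The two partners were expected to stack, and that contact should be partly given up for the collinear attack, which should raise the barrier. The forecaster concluded with one figure for the barrier after weighing these effects. The forecaster judged that the transition state should lie late, with the leaving group well out. C5-Br1 should be strongly stretched. N8-C5 should stay clearly longer than a finished bond because the benzylic transition state should be loose.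

A neural network potential named OrbMol v2 yielded both energies and geometries. The zero is the two partners' complex, with gas-phase electronic energy, save where noted. The step has a barrier that comes to 29.6 kcal/mol. The blind guess of 21.0 kcal/mol for the barrier lies 8.6 kcal/mol under the calculated value. One starting conformer lies behind the barrier.

Now the geometry of the reacting centre. GFN2-xTB supplied both the charges and the Wiberg bond orders. The three reacting atoms form an angle N8-C5-Br1 of 165° in the transition structure. The bond to bromine is the next question. The reactants show a C5-Br1 length of 1.96 Å at the path's start, and the saddle point shows C5-Br1 at 2.58 Å at the transition state. The forecast of 2.50 Å for C5-Br1 is 0.08 Å shorter than the calculated value. The two changing bonds appear with C5-Br1 with a bond order of 0.42 and N8-C5 with a bond order of 0.39. The bond to nitrogen remains: the product shows an N8-C5 separation of 1.50 Å in the path's last minimum, and the saddle point shows an N8-C5 separation of 1.93 Å at the transition state. The guess of 2.05 Å for N8-C5 is 0.12 Å longer than the calculated value. The potential aims to copy ωB97M-V with def2-TZVPD.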